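`COC(=O)C[C:9]#[C:4][CH2:5][O:7][C:2](C)=[CH2:6]>>COC(=O)C[C:9]([CH2:6][C:2](C)=[O:7])=[C:4]=[CH2:5]`

`C[C:2](=[CH2:6])[O:7][CH2:5][C:4]#[C:9]c1cccc([N+](=O)[O-])c1>>C[C:2]([CH2:6][C:9](c1cccc([N+](=O)[O-])c1)=[C:4]=[CH2:5])=[O:7]`

The two reactions drawn here belong to one class: read from left to right, each is a propargyl Claisen-type [3,3]-sigmatropic rearrangement to an allene.

In the (methoxycarbonyl)methyl member and the 3-nitrophenyl member alike, the reacting chain is the same. In each reactant, O7 links C5, a methylene carbon, to C2, which carries a methyl group and a double bond to the methylene end C6; C5 is attached to C4, and C4 is joined to C9 by a triple bond. In both reactions, C6-C9 forms and O7-C5 breaks. The atoms between these two bonds change their drawn bonds as well: C2-O7 rises to a double bond, C6-C2 drops to a single bond, C5-C4 rises to a double bond, and C4-C9 drops to a double bond. At the transition state the reacting atoms form a ring of six atoms. The one group that is changed stands on C9, an atom that gains a bond. In the (methoxycarbonyl)methyl member, C9 bears a methylene carbon that carries a methyl ester, so the carbonyl carbon of the ester lies two bonds from C9. In the 3-nitrophenyl member, C9 bears a benzene ring directly, with the nitro group meta to that attachment. Each product is an allene with a ketone in its side chain: C5, C4 and C9 form the cumulated chain, with C5 as its methylene end, and C6 connects C9 to C2, the carbonyl carbon, with O7 as its oxygen and the methyl group still in place. The changed group remains on C9.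

Gaps of 1.0 kcal/mol or less are left uncalled; the numbers compared are barriers at B3LYP-D3(BJ)/def2-SVP in the gas phase; no structure is optimised anew for the other kind of energy: geometries and harmonic frequencies are those of B3LYP-D3(BJ)/def2-SVP; for either member a barrier is the height above the reactant at its lowest located minimum; zero-point-corrected means that the zero-point energy of the harmonic vibrations is added to the electronic energy.

In electronic energy, the (methoxycarbonyl)methyl member has a barrier of 25.3 kcal/mol and the 3-nitrophenyl member one of 27.9 kcal/mol; between the two lies a gap of 2.6 kcal/mol, the (methoxycarbonyl)methyl member being the lower.

The barriers in the zero-point-corrected energy are 24.1 kcal/mol for the (methoxycarbonyl)methyl member and 26.2 kcal/mol for the 3-nitrophenyl member; the gap is 2.1 kcal/mol, and the lower barrier is the (methoxycarbonyl)methyl member's.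

The barriers move by -1.2 kcal/mol for the (methoxycarbonyl)methyl member and by -1.7 kcal/mol for the 3-nitrophenyl member between electronic energy and the zero-point-corrected energy; with its sign, as the 3-nitrophenyl member's barrier less the (methoxycarbonyl)methyl member's, the gap reads +2.6 kcal/mol and then +2.1 kcal/mol: a move of 0.5 kcal/mol.

For the 100 pairs counted in this class, which 73 reactions make up, 2.0 kcal/mol is the median size of a barrier's move and 0.2 kcal/mol that of a gap's; eight of ten gaps move by 0.4 kcal/mol or less; the order that is called in electronic energy, in 77 pairs, stands in the zero-point-corrected energy in 76, is turned round in none and is too close to call in 1; this pair is one of those counted.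

When a further pair of the class is taken up, carry the gap over from electronic energy to the zero-point-corrected energy unchanged and allow 0.4 kcal/mol, which covers eight cases of ten; a single barrier is another matter: its median move, 2.0 kcal/mol, is at least twice the gap's, 0.2 kcal/mol; what is counted is what the change of the kind of energy does to a pair's gap, not the error of the harmonic treatment.

This pair's own move of the gap, 0.5 kcal/mol, lies beyond the 0.4 kcal/mol that covers eight cases of ten; the (methoxycarbonyl)methyl member has the lower barrier in electronic energy and in the zero-point-corrected energy alike: the order holds.

How often such an estimate holds was counted on some computed cases of the class; for further cases it may hold less often.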